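`Fc1cc(F)cc([C:8]2=[CH:3][C:10](=[O:5])[C:1](=[O:7])[O:9]2)c1`

Two carbonyl groups sit side by side in the reactant, on a five-membered ring of four carbons and one oxygen. C1 bears O7 and stands between the ring oxygen O9 and C10. C10 bears O5 and is also bonded to C3, which carries the only ring hydrogen. C8 lies between C3 and O9 and carries a phenyl group with two fluorines. The step as drawn is `Fc1cc(F)cc([C:8]2=[CH:3][C:10](=[O:5])[C:1](=[O:7])[O:9]2)c1>>Fc1cc(F)cc([C:8]([CH:3]=[C:10]=[O:5])=[O:9])c1.[C-:1]#[O+:7]`. As drawn, from left to right, this step is a loss of carbon monoxide from a furan-2,3-dione to an alpha-oxoketene. Both ring bonds to C1 break, O9-C1 and C1-C10, so C1 leaves with O7. In the drawn products, O9-C8 rises to a double bond, C3-C8 drops to a single bond, C10-C3 rises to a double bond and C1-O7 rises to a triple bond.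

The forecaster judged C1-C10 to be the weakest bond of the ring. The forecaster argued that stretching it would push electron density from the double bond between C3 and C8 toward C10. It reasoned that the ketene forming at C10 would drive this lengthening, so C1-C10 should lead. In the forecaster's view O9-C1 would stay short until late and then snap. The forecaster concluded that the path would run in two stages through a single barrier. The transition state should sit near the middle of the path with C1-C10 largely broken and O9-C1 intact. The forecaster guessed the barrier from the thought that the step would need heating.

The level is B3LYP-D3(BJ)/def2-SVP in the gas phase and the energies are given in electronic energy, unless something else is named; a barrier is counted from the minimum at the reactant end of the path. Bond orders are Wiberg bond orders in the IAO basis. On C1 the two ring bonds are the ones to watch: 2% into the stretch of the path in which the bonds change, the electronic energy at B3LYP-D3(BJ)/def2-SVP in the gas phase stands at 5.7 kcal/mol above the minimum at the reactant end of the path; O9-C1 is 1.49 Å long (bond order 0.86), C1-C10 is 1.61 Å long (0.84).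

How high does the path climb? The calculation puts the climb at a 27.3 kcal/mol barrier in electronic energy above the minimum at the reactant end of the path at ωB97M-V/def2-TZVP//B3LYP-D3(BJ)/def2-SVP in the gas phase. Beside it stands a 27.6 kcal/mol barrier in electronic energy above the minimum at the reactant end of the path at B3LYP-D3(BJ)/def2-SVP in the gas phase. The blind forecast of 32.0 kcal/mol for the barrier in electronic energy above the minimum at the reactant end of the path at B3LYP-D3(BJ)/def2-SVP in the gas phase came out 4.4 kcal/mol too high.

Where does the transition state lie? The transition state lies at 49% of the stretch of the path in which the bonds change. The blind forecast that the transition state would be central does not hold: judged by how far the bond changes have come at the transition state, 67% on average (under 40% early, over 60% late), the transition state is late; the per cent of the stretch says where it lies on the way, which is another measure.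

Do O9-C1 and C1-C10 change together or one after the other? The blind forecast that C1-C10 would change before O9-C1 along the path does not hold: along the path O9-C1 changes before C1-C10. O9-C1 is half changed at 26% of the stretch of the path in which the bonds change, and C1-C10 is half changed at 44% of that stretch. As for the shape of the path, the blind forecast that the path would run in two stages does not hold: the path has a single stage.

On C1 the stretch goes on: 50% into the stretch of the path in which the bonds change, the electronic energy at B3LYP-D3(BJ)/def2-SVP in the gas phase stands at 27.5 kcal/mol above the minimum at the reactant end of the path; O9-C1 is 2.09 Å long (bond order 0.23), C1-C10 is 2.08 Å long (0.36). The point at 50% of that stretch is not the path's end: its energy stands 9.3 kcal/mol above the minimum at the product end of the path. The step has a reaction energy of 18.2 kcal/mol in electronic energy between the minima at the two ends of the path at B3LYP-D3(BJ)/def2-SVP in the gas phase.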